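Look at what sits on the reacting atoms of `C[CH:1]1C[C:3]1(N)[CH3:2]`. C3 carries an amino group and a methyl group; the methyl carbon is C2, and H2 is one of its hydrogens. C1, the ring neighbour of C3, carries a methyl group of its own. The third ring atom is a plain methylene group. The other molecule, `[NH:7]=[CH2:5]`, has C5 doubly bonded to N7. Here is the whole step as drawn: `[NH:7]=[CH2:5].C[CH:1]1C[C:3]1(N)[CH3:2]>>C[CH:1](C[C:3](N)=[CH2:2])[NH:7][CH3:5]`. On the right, C3 keeps its amino group and has a double bond to C2, C1 bears N7, and C5 has become a methyl group on N7.

What has to happen? Two bonds form, H2-C5 and C1-N7, and two break, C2-H2 and C3-C1. C3-C2 rises to a double bond and C5-N7 drops to a single bond. At the transition state the reacting atoms form a ring of six atoms: C1, C3, C2, H2, C5 and N7.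

What would you expect from these structures? The forecaster reasoned that the amino group on C3 should help C3-C1 to stretch. It thought that the ordinary methyl bond C2-H2 would lag. The ring bond C3-C1 was expected to be well on its way to cleavage before H2 had moved appreciably toward C5. The forecaster pictured a path in two stages, with ring opening in the first and the hydrogen moving over in the second.

And the height of the climb? The forecaster reasoned that breaking a ring bond should cost less than breaking a normal sigma bond, and that the amino group should lower the price further. It argued that a methyl carbon-hydrogen bond would still have to break, and that the imine would be only a modest partner. The forecaster judged the barrier from these costs. The forecaster expected a transition state roughly midway, since bond breaking and bond making should balance overall.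

Now to the calculation. For all the energies that come now, barriers are counted from the complex of the two partners; unless something else is named they are given in electronic energy, in the gas phase, at B3LYP-D3(BJ)/def2-SVP. Likewise, bond orders are Wiberg bond orders in the IAO basis and charges are IAO charges.

Start with the four bonds H2-C5, C1-N7, C2-H2 and C3-C1 on the climb. 3% into the stretch of the path in which the bonds change, the electronic energy at B3LYP-D3(BJ)/def2-SVP in the gas phase stands at 23.4 kcal/mol above the complex of the two partners; H2-C5 is 2.15 Å long (bond order 0.02), C1-N7 is 2.48 Å long (0.04), C2-H2 is 1.11 Å long (0.93), C3-C1 is 1.76 Å long (0.81).

Where does the transition state lie? The transition state lies at 64% of the stretch of the path in which the bonds change. On its place along the path, the blind forecast that the transition state would be central holds: judged by how far the bond changes have come, the transition state is central.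

How high does the path go? The calculation puts the saddle point at a 55.9 kcal/mol barrier in electronic energy above the complex of the two partners at B3LYP-D3(BJ)/def2-SVP in the gas phase. Right beside it stands a 69.2 kcal/mol barrier in electronic energy above the complex of the two partners at ωB97M-V/def2-TZVP//B3LYP-D3(BJ)/def2-SVP in the gas phase. The blind forecast of 32.0 kcal/mol for the barrier in electronic energy above the complex of the two partners at B3LYP-D3(BJ)/def2-SVP in the gas phase came out 23.9 kcal/mol too low.

Now take the two bonds that break, C3-C1 and C2-H2. At the transition state, C2-H2 is less advanced than C3-C1. And along the path itself? C3-C1 is half changed at 47% of the stretch of the path in which the bonds change, and C2-H2 is half changed at 67% of that stretch. As to the sequence, the blind forecast that C3-C1 would change before C2-H2 along the path has the numbers leaning in its favour: they put C3-C1 ahead, though not by enough on every measure for a firm call. What about the shape of the whole path? The forecast that the path would run in two stages does not hold: along the path the bonds change in one stage.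

Go to the close of the stretch and look at the same four bonds again. 100% into the stretch of the path in which the bonds change, the electronic energy at B3LYP-D3(BJ)/def2-SVP in the gas phase stands at 14.4 kcal/mol above the complex of the two partners; H2-C5 is 1.11 Å long (bond order 0.90), C1-N7 is 1.79 Å long (0.91), C2-H2 is 1.92 Å long (0.05), C3-C1 is 2.37 Å long (0.02). The point at 100% of that stretch is not the path's end: its energy stands 39.1 kcal/mol above the minimum at the product end of the path. The calculation finds a reaction energy in electronic energy between the minima at the two ends of the path at B3LYP-D3(BJ)/def2-SVP in the gas phase that comes to -24.7 kcal/mol.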